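Note to self on this one. On seeing `c1c(F)c(N2C3CC[N:6](CC3)CC2)cc2n(NC)cc(c(c12)=O)C(=O)O.[CH2:5]([Br:4])c1ccc(cc1)F>>CNn1cc(C(=O)O)c(=O)c2cc(F)c(N3CC[N@+:6]4([CH2:5]c5ccc(F)cc5)CC[C@H]3CC4)cc21.[Br-:4]`, the forecaster reasoned that two neutral partners would become an ion pair, and that this charge separation would be costly.

What happens here is an SN2 attack on an alkyl halide by a tertiary amine.

N6 is the cage nitrogen bonded to three carbons, and C5 is the methylene carbon between the fluorophenyl ring and Br4. N6-C5 forms and C5-Br4 breaks.

The forecaster thought N6 would be a good nucleophile because the cage would tie back its substituents and leave the lone pair exposed. It assumed that N6 carried no conjugation with the aromatic ring. Bromide should be a good leaving group, and the forecaster judged that the ring at the benzylic carbon would delocalise charge. The forecaster expected a further cost, since the contact between the partners would have to partly reorganise. The forecaster judged these gains against those costs to arrive at a figure for the barrier.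

The forecaster reasoned that bromide would have to depart far enough to carry real negative charge before the ion pair became favourable. So C5-Br4 should be clearly stretched at the transition state. N6-C5 should be fairly advanced, and it should stay clearly longer than a finished bond.

Both energies and geometries rest on OrbMol v2, which is a neural network potential. For the energies, barriers start from the complex of the two partners, as gas-phase free energy (298 K, 1 atm, low modes treated after Grimme), if nothing else is said.

For this step the calculation shows a 27.2 kcal/mol barrier. The blind guess of 19.0 kcal/mol for the barrier was 8.2 kcal/mol too low. The path began from a single starting conformer.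

Now the two bonds, one at a time. Wiberg bond orders and charges are those of GFN2-xTB.

Take the breaking bond, with C5-Br4 of length 1.96 Å in the path's first minimum. Next comes C5-Br4 measuring 2.58 Å at the saddle. The forecast of 2.48 Å for C5-Br4 came out 0.10 Å too short.

Both bonds also have bond orders worth noting down, a bond order of 0.44 for C5-Br4 and a bond order of 0.36 for N6-C5.

On the nitrogen side, the finished bond appears as N6-C5 measuring 1.53 Å at the product end. Beside it stands N6-C5 measuring 1.97 Å at the saddle. The forecast of 2.10 Å for N6-C5 proved 0.13 Å too long. The potential mimics ωB97M-V/def2-TZVPD.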